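`[N-:4]=[N+:1]=[O:8].c1cncc(C[C:5]#[CH:3])c1`

Five atoms make up the ring in which the bonds change: O8, N1 and N4 from one reactant, C5 and C3 from the other. The reaction as drawn is `[N-:4]=[N+:1]=[O:8].c1cncc(C[C:5]#[CH:3])c1>>c1cncc(C[c:5]2[n:4][n:1][o:8][cH:3]2)c1`. As drawn, from left to right, this step is a 1,3-dipolar cycloaddition of nitrous oxide to an alkyne.

Trust the name of the class for nothing; read the drawing. On the left, N4 carries the formal negative charge, N1 carries the formal positive charge, and O8 stands at the other end of the chain from N4. In the second reactant, C3 and C5 are the two carbons of the triple bond. C3 bears a hydrogen, and C5 bears the methylene group that links it to the pyridine ring. On the right, the labels run around the new ring from O8 to N1, to N4, to C5, to C3 and back to O8. Two bonds form, O8-C3 and N4-C5. The links O8-N1, N1-N4 and C3-C5 all remain in the new ring. The right-hand side carries no formal charges, and the pyridine ring and the methylene group carry no labels.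

Distances and energies lie outside what a drawing can give, and each of them needs its terms. Unless something else is named, barriers are counted from the complex of the two partners and given in electronic energy, in the gas phase, at B3LYP-D3(BJ)/def2-SVP. Further, bond orders are Wiberg bond orders in the IAO basis and charges are IAO charges. The path runs in one stage.

Where do O8 and C3, and N4 and C5, stand at a point near the reactant end, and at what energy? 5% into the stretch of the path in which the bonds change, the electronic energy at B3LYP-D3(BJ)/def2-SVP in the gas phase stands at 18.8 kcal/mol above the complex of the two partners; O8-C3 is 2.38 Å long (bond order 0.08), N4-C5 is 2.37 Å long (0.09).

Where does the transition state lie? 34% of the stretch of the path in which the bonds change lies before the transition state.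

How high does that saddle point stand? The calculation finds for it a barrier of 27.4 kcal/mol in electronic energy above the complex of the two partners at B3LYP-D3(BJ)/def2-SVP in the gas phase, and beside it a barrier of 31.5 kcal/mol in electronic energy above the complex of the two partners at ωB97M-V/def2-TZVP//B3LYP-D3(BJ)/def2-SVP in the gas phase.

Does that make the transition state early or late? Early or late is judged here by the bond orders: on average the two forming bonds have come 27% of their way at the transition state (early under 40%, late over 60%), which makes it early; the place on the way, in per cent of the stretch, is a second measure.

And how do O8-C3 and N4-C5 stand at a point on the product side of the transition state? 77% into the stretch of the path in which the bonds change, the electronic energy at B3LYP-D3(BJ)/def2-SVP in the gas phase stands at 6.3 kcal/mol below the complex of the two partners; O8-C3 is 1.67 Å long (bond order 0.85), N4-C5 is 1.58 Å long (0.98). At 77% of that stretch the path is not yet at its end: the energy there lies 34.7 kcal/mol above the minimum at the product end of the path. The step has a -41.0 kcal/mol reaction energy in electronic energy between the minima at the two ends of the path at B3LYP-D3(BJ)/def2-SVP in the gas phase.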